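Before any energy, look at what is drawn: `C/[CH:7]=[N+:9](/C)[O-:8].COC(C[C:5]#[CH:4])OC>>COC(C[C:5]1=[CH:4][O:8][N:9](C)[C@H:7]1C)OC`. On the left, C7 carries a methyl group and one hydrogen and is double-bonded to N9, which bears a methyl group of its own, a formal positive charge and O8 with a formal negative charge. In the other molecule, C4 is the terminal alkyne carbon with one hydrogen, and C5 carries a methylene group leading to a carbon with two methoxy groups. The step drawn here, read from left to right, is a 1,3-dipolar cycloaddition of a nitrone to an alkyne.

What has to change? C7-C5 and O8-C4 are the new bonds, C7-N9 drops to a single bond, and C5-C4 stands as a double bond in the product, inside a ring of five atoms: C7, C5, C4, O8 and N9. The saddle point of this step, at which the reacting atoms form a ring of five atoms, was optimised with the minima on both sides at B3LYP-D3(BJ)/def2-SVP. Every other level here is a single point on those structures.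

What needs to be known? How high is the barrier, and how far does that figure differ from level to level? The level is B3LYP-D3(BJ)/def2-SVP in the gas phase, the energies are given in electronic energy and a barrier is counted from the separated molecules, unless something else is named. And what does the same saddle point give across the levels? One set of structures, the saddle point and the minima on both sides as optimised at B3LYP-D3(BJ)/def2-SVP, gives a barrier in electronic energy above the separated molecules in the gas phase of 9.4 kcal/mol at B3LYP-D3(BJ)/def2-SVP, 8.7 kcal/mol at B3LYP-D3(BJ)/6-31G(d), 15.4 kcal/mol at B3LYP-D3(BJ)/def2-TZVP, 15.0 kcal/mol at M06-2X/6-311+G(d,p), 11.2 kcal/mol at M06-2X/6-31G(d) and 16.8 kcal/mol at M06-2X/def2-TZVP.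

The other end of the path deserves the same scrutiny: what does each level give for the product against the starting molecules? The calculation starts from a reaction energy that comes to -48.4 kcal/mol between the separate, relaxed molecules of the two sides, in electronic energy at B3LYP-D3(BJ)/def2-SVP in the gas phase. Beside it stands a reaction energy that comes to -50.5 kcal/mol between the separate, relaxed molecules of the two sides, in electronic energy at B3LYP-D3(BJ)/6-31G(d)//B3LYP-D3(BJ)/def2-SVP in the gas phase. After that comes a reaction energy that comes to -40.2 kcal/mol between the separate, relaxed molecules of the two sides, in electronic energy at B3LYP-D3(BJ)/def2-TZVP//B3LYP-D3(BJ)/def2-SVP in the gas phase. The next entry is a reaction energy that comes to -54.4 kcal/mol between the separate, relaxed molecules of the two sides, in electronic energy at M06-2X/6-31G(d)//B3LYP-D3(BJ)/def2-SVP in the gas phase. Then comes a reaction energy that comes to -46.9 kcal/mol between the separate, relaxed molecules of the two sides, in electronic energy at M06-2X/6-311+G(d,p)//B3LYP-D3(BJ)/def2-SVP in the gas phase. The list closes with a reaction energy that comes to -45.5 kcal/mol between the separate, relaxed molecules of the two sides, in electronic energy at M06-2X/def2-TZVP//B3LYP-D3(BJ)/def2-SVP in the gas phase.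

A list of barriers leaves one thing still to ask: how far does each stand from the figure of the level that produced the geometry? Take the levels in the same order. For a start, in electronic energy in the gas phase, the change from B3LYP-D3(BJ)/def2-SVP to B3LYP-D3(BJ)/6-31G(d)//B3LYP-D3(BJ)/def2-SVP moves the barrier, counted from the separated molecules, by 0.7 kcal/mol: the two values count as about the same. Next, in electronic energy in the gas phase, the change from B3LYP-D3(BJ)/def2-SVP to B3LYP-D3(BJ)/def2-TZVP//B3LYP-D3(BJ)/def2-SVP raises the barrier, counted from the separated molecules, by 6.0 kcal/mol. What of the three remaining levels? To begin with, in electronic energy in the gas phase, the change from B3LYP-D3(BJ)/def2-SVP to M06-2X/6-31G(d)//B3LYP-D3(BJ)/def2-SVP raises the barrier, counted from the separated molecules, by 1.8 kcal/mol. Then, in electronic energy in the gas phase, the change from B3LYP-D3(BJ)/def2-SVP to M06-2X/6-311+G(d,p)//B3LYP-D3(BJ)/def2-SVP raises the barrier, counted from the separated molecules, by 5.6 kcal/mol. Finally, in electronic energy in the gas phase, the change from B3LYP-D3(BJ)/def2-SVP to M06-2X/def2-TZVP//B3LYP-D3(BJ)/def2-SVP raises the barrier, counted from the separated molecules, by 7.4 kcal/mol.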